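`N#CC[C:3](CC#N)=[S+:6][O-:5].CC(=O)[C:1]#[CH:8]`

Groups first. C3 carries two cyanomethyl groups, and it is double-bonded to S6. S6 has a positive formal charge and carries O5, which has a negative one. On the other molecule, C1 carries an acetyl group and is triple-bonded to C8, which carries one hydrogen. The reaction as drawn is `N#CC[C:3](CC#N)=[S+:6][O-:5].CC(=O)[C:1]#[CH:8]>>CC(=O)[C:1]1=[CH:8][C:3](CC#N)(CC#N)[S:6][O:5]1`.

As drawn, from left to right, this step is a 1,3-dipolar cycloaddition of a sulfine (a thiocarbonyl oxide) to an alkyne.

I read the bonds off the two sides. C3-C8 forms and O5-C1 forms, so two new bonds join the molecules. C3-S6 drops to a single bond. C8-C1 is triple on the left and double on the right. At the saddle point the reacting atoms form a ring of five atoms.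

Now I fix the ground I stand on. The saddle point and the minima on both sides were optimised at B3LYP-D3(BJ)/def2-SVP in the gas phase. Every other level here is a single point on those geometries. How high is the barrier at the geometry's own level? What do the single points give for this same saddle point? How far does each of them stand from the geometry's own level?

What follows is electronic energy at B3LYP-D3(BJ)/def2-SVP in the gas phase wherever nothing else is named, with each barrier counted from the separated molecules. I start with the level of the optimisation. For this step the calculation finds a 7.8 kcal/mol barrier in electronic energy above the separated molecules at B3LYP-D3(BJ)/def2-SVP in the gas phase. Now the single points. The first of them carries a 15.6 kcal/mol barrier in electronic energy above the separated molecules at B3LYP/6-31G(d)//B3LYP-D3(BJ)/def2-SVP in the gas phase. The second, with the same basis set, comes out with a 6.5 kcal/mol barrier in electronic energy above the separated molecules at B3LYP-D3(BJ)/6-31G(d)//B3LYP-D3(BJ)/def2-SVP in the gas phase.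

I turn to the two sides of the step, with the product `CC(=O)C1=CC(CC#N)(CC#N)SO1` on the right. I start again with the level of the optimisation. Here the step has a reaction energy of -69.0 kcal/mol in electronic energy between the separate, relaxed molecules of the two sides at B3LYP-D3(BJ)/def2-SVP in the gas phase. The first single point brings a reaction energy of -60.3 kcal/mol in electronic energy between the separate, relaxed molecules of the two sides at B3LYP/6-31G(d)//B3LYP-D3(BJ)/def2-SVP in the gas phase. The second brings a reaction energy of -68.1 kcal/mol in electronic energy between the separate, relaxed molecules of the two sides at B3LYP-D3(BJ)/6-31G(d)//B3LYP-D3(BJ)/def2-SVP in the gas phase.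

That leaves the last question, for the barrier, and I keep the same order. For the first single point, in electronic energy in the gas phase, the change from B3LYP-D3(BJ)/def2-SVP to B3LYP/6-31G(d)//B3LYP-D3(BJ)/def2-SVP raises the barrier, counted from the separated molecules, by 7.8 kcal/mol. For the second, in electronic energy in the gas phase, the change from B3LYP-D3(BJ)/def2-SVP to B3LYP-D3(BJ)/6-31G(d)//B3LYP-D3(BJ)/def2-SVP lowers the barrier, counted from the separated molecules, by 1.2 kcal/mol. Outside that comparison, ωB97M-V/def2-TZVP, which benchmarks usually find more accurate, gives this step a barrier of 18.4 kcal/mol and a reaction energy of -57.1 kcal/mol on the same geometries.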